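`C[C:8]#[N+:10][N-:9]/[CH:4]=[C:5](/C1CCC1)[CH3:2]`

Question: which bonds change in this step of a nitrile imine, between which atoms, and what barrier does the calculation give it? C8 carries a methyl group and a triple bond to N10, which bears the formal positive charge; N9, with the formal negative charge, carries the vinyl group through C4. The far vinyl carbon C5 bears a cyclobutyl group and the methyl carbon C2, which holds H2. The step as drawn is `C[C:8]#[N+:10][N-:9]/[CH:4]=[C:5](/C1CCC1)[CH3:2]>>C/[CH:8]=[N:10]/[N:9]=[CH:4]\[C:5](C1CCC1)=[CH2:2]`.

The step drawn here, read from left to right, is a [1,6] shift of hydrogen from a methyl group, cis to the dipole on the far carbon of the vinyl group, to the nitrile carbon of an N-vinyl nitrile imine, giving an azine. This shift is one of two rival steps of this nitrile imine, and this calculation does not show it to beat the other, ring closure to a 4H-pyrazole.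

In the reactant `C[C:8]#[N+:10][N-:9]/[CH:4]=[C:5](\[CH3:2])C1CCC1`, H2-C2 breaks, H2 passes to C8, and H2-C8 forms. N10-C8 goes from a triple to a double bond as drawn. C2-C5 rises to a double bond, and C2 stands as a methylene end on C5. C5-C4 drops to a single bond, and C4-N9 rises to a double bond. The product `C=C(/C=N\N=C\C)C1CCC1` carries no formal charges.

As its zero a barrier has the reactant at its lowest located minimum; the geometries are those optimised in the gas phase, and a solvent model enters by single-point energies on them; barriers are told in electronic energy, at B3LYP-D3(BJ)/def2-SVP. In the gas phase this step's barrier is 25.2 kcal/mol; in a conductor-like polarizable continuum model of toluene it is 24.8 kcal/mol; the shift with the change of medium is -0.4 kcal/mol. In the class as counted, 99 steps, the median shift of the barrier is -0.3 kcal/mol; eight of ten lie between -0.5 kcal/mol and -0.1 kcal/mol; this step does not belong to those counted and lies within that span. Turning to a further step of this class, the barrier in the gas phase less 0.3 kcal/mol serves as the estimate of the one in the conductor-like model of toluene, in most cases within 0.2 kcal/mol, the span's greatest distance from the median; that margin is on the change of medium alone; the margin of this class is larger than half of its median shift (0.2 kcal/mol against 0.3 kcal/mol): in eight of ten counted steps the barrier shifts the same way, by -0.5 kcal/mol at one end and -0.1 kcal/mol at the other, so the class gives the direction and not the size. For the step at hand, 25.2 kcal/mol less 0.3 kcal/mol gives 24.9 kcal/mol; computed in the conductor-like model of toluene, the barrier is 24.8 kcal/mol, and that leaves 0.1 kcal/mol, inside the margin; without the 0.3 kcal/mol of the rule the gap is 0.4 kcal/mol.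

How often such an estimate holds was counted on some computed cases of the class; for further cases it may hold less often.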